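`COC(=O)c1ccc([C:7](=[CH2:1])[CH2:5][S@@:3](C)=[O:8])cc1`

Bonds to make and break: C1-O8 and C5-S3, in `COC(=O)c1ccc([C:7](=[CH2:1])[CH2:5][S@@:3](C)=[O:8])cc1>>COC(=O)c1ccc([C:7]([CH2:1][O:8][S:3]C)=[CH2:5])cc1`. As drawn, from left to right, this step is a [2,3]-sigmatropic rearrangement of an allylic sulfoxide or selenoxide (the Mislow-Evans type).

C1-O8 is the new bond and C5-S3 is lost. Reactant and product are isomers: one molecule on each side, with no formal charge drawn on either. Reactant first: a benzene ring with two groups para to each other, a methyl ester on one side and C7 on the other. C7 is an alkene carbon with three partners: a carbon of the benzene ring, the terminal methylene C1 across the double bond, and the methylene C5 across a single bond. C5 carries the sulfur, S3. S3 has three partners of its own, namely C5, a methyl group and O8, and the drawing gives it a defined configuration. The sulfur-oxygen link is drawn as a double bond, and O8 has no other partner.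

Product now: C7-C5 rises to a double bond, which makes C5 the terminal methylene, and C1-C7 drops to a single bond. S3-O8 drops to a single bond. C1 is a methylene bearing O8, and O8 is bonded to both C1 and S3. S3 has just two partners, O8 and the methyl group, and no configuration is drawn at it. At the saddle point the reacting atoms C1, C7, C5, S3 and O8 form a ring of five atoms.

Barriers are told in electronic energy, at B3LYP-D3(BJ)/def2-SVP; each barrier stands above the reactant at its lowest located minimum; the geometries are those optimised in the gas phase, and a solvent model enters by single-point energies on them. This step's barrier is 13.3 kcal/mol in the gas phase and 16.1 kcal/mol in a conductor-like polarizable continuum model of acetonitrile; that makes a shift of +2.8 kcal/mol. Across the 157 steps counted in this class, the same change of medium shifts the barrier by +2.8 kcal/mol in the median, and by +1.9 kcal/mol to +3.4 kcal/mol in eight of ten; this step is one of the counted; it lies within that span. Should a further step of the class come up, the barrier in the gas phase plus 2.8 kcal/mol serves as the estimate of the one in the conductor-like model of acetonitrile; that estimate has a margin of 0.9 kcal/mol (so far does the span reach from its median); that margin is on the change of medium alone. For the step at hand, 13.3 kcal/mol plus 2.8 kcal/mol gives 16.1 kcal/mol, the very value computed in the conductor-like model of acetonitrile, to the tenth; had nothing been added, 2.8 kcal/mol would lie between the two. This step's gas-phase barrier is better taken from ωB97M-V/def2-TZVP, which on the same geometries gives 25.7 kcal/mol.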